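Let us begin with what the forecaster could see, and what it could not. The drawing is `O=[N+]([O-])c1cccc([C@H:9]2[CH:7]=[CH:6][CH2:2][S:8]2(=O)=O)c1`. What can you read off it? The ring has five atoms: S8, C9, C7, C6 and C2. S8 carries two oxygens, C9 carries the nitrophenyl ring, a double bond joins C7 and C6, and C2 is a methylene. The nitro group stands meta to the attachment point. In this step C9-S8 and C2-S8 break and sulfur dioxide leaves. C9-C7 rises to a double bond, C6-C2 rises to a double bond, and C7-C6 drops to a single bond. The forecaster was given those changes as well. It had no energy, no length and no charge from the calculation.

So what can you do with a drawing alone? The forecaster reasoned that the two breaking bonds were unequal. It reasoned that any radical or charge character growing at C9 would spread into the aryl ring. The forecaster argued that the methylene at C2 would have no such help. It expected C9-S8 to be stretched considerably further than C2-S8 at the transition state. The forecaster thought that the nitro group would be a mild perturbation. It judged that the aryl ring should stabilise the transition state more than the reactant. That should put the barrier somewhat below that of the parent ring. The forecaster reasoned that sulfur would still be within bonding reach of both carbons. It concluded that the transition state would be central.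

Now open the calculation, and start at the carbon that bears the aryl ring. The optimised reactant has C9-S8 measuring 1.89 Å at the reactant end of the path. The saddle of the path has C9-S8 measuring 2.47 Å at the transition state. The forecast of 2.55 Å for C9-S8 came out 0.08 Å too long, which counts as a hit.

And the methylene end? Here the path starts from C2-S8 measuring 1.84 Å at the reactant end of the path. The saddle has C2-S8 measuring 2.25 Å at the transition state. On this distance, the forecast of 2.25 Å for C2-S8 came out exactly right, which counts as a hit. Side by side, C9-S8 at the transition state, 2.47 Å, is longer than C2-S8, 2.25 Å.

What does the motion across the saddle look like? The structure there carries a single imaginary frequency of 324i cm-1. C9-S8 makes up 35% of the stretching of the two breaking bonds in the imaginary mode, and C2-S8 makes up 65% of the stretching of the two breaking bonds in the imaginary mode.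

Lengths are one yardstick, and you need a second. The charges are IAO charges and the bond orders are of Wiberg's kind, in the IAO basis, at B3LYP-D3(BJ)/def2-SVP. The two breaking bonds stand at C9-S8 with a bond order of 0.26 at the transition state and C2-S8 with a bond order of 0.38. The carbon chain shows C9-C7 with a bond order of 1.35, C6-C2 with a bond order of 1.35 and C7-C6 with a bond order of 1.51.

What about the charges? Sulfur goes from a charge of 1.89 e on S8 at the reactant end of the path to a charge of 1.49 e on S8 at the transition state. The aryl-bearing carbon goes from a charge of -0.29 e on C9 at the reactant end of the path to a charge of -0.16 e on C9 at the transition state. The methylene carbon goes from a charge of -0.44 e on C2 at the reactant end of the path to a charge of -0.33 e on C2 at the transition state.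

How far have the breaking bonds come? C9-S8 stands at 65% of its change in bond order, and C2-S8 stands at 50% of its change in bond order. On average the two breaking bonds stand at 57% of their change in bond order, with a synchronicity of 0.87 at the transition state. Where on the path does the saddle sit? The blind forecast that the transition state would be central holds: this is a central transition state. As for the course of the path, along the path the bonds change in one stage.

That leaves the energy, and you need its terms. Here the level is ωB97M-V/def2-TZVP//B3LYP-D3(BJ)/def2-SVP in the gas phase and the energies are given in free energy (low modes after Grimme, 1 atm), unless something else is named; a barrier is counted from the minimum at the reactant end of the path. The step as a whole carries a reaction energy of 9.0 kcal/mol in free energy (low modes after Grimme, 1 atm) between the minima at the two ends of the path at ωB97M-V/def2-TZVP//B3LYP-D3(BJ)/def2-SVP in the gas phase.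

And how high is the climb? The calculation arrives at a barrier of 32.0 kcal/mol in free energy (low modes after Grimme, 1 atm) above the minimum at the reactant end of the path at ωB97M-V/def2-TZVP//B3LYP-D3(BJ)/def2-SVP in the gas phase. The blind forecast of 29.0 kcal/mol for the barrier in free energy (low modes after Grimme, 1 atm) above the minimum at the reactant end of the path at ωB97M-V/def2-TZVP//B3LYP-D3(BJ)/def2-SVP in the gas phase came out 3.0 kcal/mol too low.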